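Student: when somebody quotes "the barrier" of this rearrangement, which number do they mean?

Tutor: Let us begin with the bonds. In `CC(=O)N/[CH:8]=[CH:7]/[O:1][CH2:3]/[CH:5]=[CH:2]\C` the C8-C2 bond forms and the O1-C3 bond breaks. Around them, C7-O1 rises to a double bond and C3-C5 rises to a double bond, while C8-C7 drops to a single bond and C5-C2 drops to a single bond. The product is `CC(=O)N[C@@H:8]([C@@H:2](C)[CH:5]=[CH2:3])[CH:7]=[O:1]`. At the transition state the reacting atoms form a ring of six atoms, in a chair shape. There is one molecule and one saddle point. How high does that saddle point lie, and how does the answer depend on the kind of energy and on the starting point of the count?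

A convention has to stand ahead of any number: energies are given in electronic energy at ωB97M-V/def2-TZVP//B3LYP-D3(BJ)/def2-SVP in the gas phase, unless something else is named, and a barrier is counted from the reactant at its lowest located minimum. In that convention the calculation finds a barrier in electronic energy above the reactant at its lowest located minimum at ωB97M-V/def2-TZVP//B3LYP-D3(BJ)/def2-SVP in the gas phase that comes to 31.0 kcal/mol.

Now we turn to the kinds of energy. Zero-point energy is the vibrational energy that a molecule keeps even in its lowest vibrational state. With that term included, going from electronic energy to electronic energy with zero-point energy at B3LYP-D3(BJ)/def2-SVP in the gas phase lowers the barrier, counted from the reactant at its lowest located minimum, by 1.4 kcal/mol. The saddle point then has a barrier in electronic energy with zero-point energy above the reactant at its lowest located minimum at ωB97M-V/def2-TZVP//B3LYP-D3(BJ)/def2-SVP in the gas phase that comes to 29.6 kcal/mol. For the thermal terms, going from electronic energy to enthalpy at B3LYP-D3(BJ)/def2-SVP in the gas phase lowers the barrier, counted from the reactant at its lowest located minimum, by 2.0 kcal/mol, and the computed result is a barrier in enthalpy above the reactant at its lowest located minimum at ωB97M-V/def2-TZVP//B3LYP-D3(BJ)/def2-SVP in the gas phase that comes to 29.0 kcal/mol. What does the free energy do? Here going from electronic energy to free energy (harmonic, 1 atm) at B3LYP-D3(BJ)/def2-SVP in the gas phase moves the barrier, counted from the reactant at its lowest located minimum, by 0.9 kcal/mol, which counts as about the same. This leaves a barrier in free energy (harmonic, 1 atm) above the reactant at its lowest located minimum at ωB97M-V/def2-TZVP//B3LYP-D3(BJ)/def2-SVP in the gas phase that comes to 31.9 kcal/mol. Does the standard state matter for a single molecule that rearranges? At the other standard state the same step has a barrier in free energy (harmonic, 1 M) above the reactant at its lowest located minimum at ωB97M-V/def2-TZVP//B3LYP-D3(BJ)/def2-SVP in the gas phase that comes to 31.9 kcal/mol.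

Next, the starting point of the count. The path that leads back from the saddle point ends in a minimum of its own. For this step the optimised structures yield a barrier in electronic energy above the minimum at the reactant end of the path at ωB97M-V/def2-TZVP//B3LYP-D3(BJ)/def2-SVP in the gas phase that comes to 28.4 kcal/mol.

One choice remains, the treatment of the low modes. With it, going from electronic energy to free energy (low modes after Grimme, 1 atm) at B3LYP-D3(BJ)/def2-SVP in the gas phase moves the barrier, counted from the reactant at its lowest located minimum, by 0.1 kcal/mol, which counts as about the same, and the number to quote is a barrier in free energy (low modes after Grimme, 1 atm) above the reactant at its lowest located minimum at ωB97M-V/def2-TZVP//B3LYP-D3(BJ)/def2-SVP in the gas phase that comes to 31.0 kcal/mol.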